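Study notes on a pair of ring openings. Ethyl member: `CC[C:4]1=[CH:5][S:9][C:6](C)(C)[CH:7]=[CH:8]1>>CC/[C:4]([CH:5]=[S:9])=[CH:8]/[CH:7]=[C:6](C)C`. Nitro member: `C[C:6]1(C)[CH:7]=[CH:8][C:4]([N+](=O)[O-])=[CH:5][S:9]1>>C[C:6](C)=[CH:7]/[CH:8]=[C:4](/[N+](=O)[O-])[CH:5]=[S:9]`.

One class holds both reactions shown: taken from left to right as drawn, either one is a six-electron ring opening of a 2H-thiopyran, in which the bond from sulfur to the saturated ring carbon breaks, to an open-chain thiocarbonyl compound with a cis middle double bond.

Single change between the two structures: the ethyl member carries an ethyl group where the nitro member carries a nitro group. Left-hand side of each member: a six-membered ring of one sulfur and five carbons. The ring runs S9, C5, C4, C8, C7, C6 and closes back on S9; C4-C5 and C7-C8 are its double bonds, and C6 is the saturated carbon with two methyl groups. Right-hand side: an open chain, with S9 as the thiocarbonyl sulfur on C5 at one end and C6 at the other. Bond changes, the same for the two members: S9-C6 breaks, so the ring is gone. S9-C5 rises to a double bond. C8-C4 rises to a double bond. C6-C7 rises to a double bond. C4-C5 drops to a single bond. C7-C8 drops to a single bond. The changed group sits on C4 on each side, and C4 is itself an atom whose bonds change. On the left, C4 stands next to C5, the ring carbon on S9. On the right, C4 is the chain carbon holding C5 and double-bonded to C8.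

A reaction energy is, for both members, the difference between the reactant and the product, each at its lowest located minimum, left-hand side subtracted from right-hand side; lower means more negative or less positive, and a lower member is named only where the two differ by more than 1.0 kcal/mol; reactants and products keep the structures optimised at B3LYP-D3(BJ)/def2-SVP, where their harmonic frequencies are computed as well; the reaction energies compared come from the single level B3LYP-D3(BJ)/def2-SVP, for the gas phase; the conditions behind a free energy are an ideal gas at 1 atm for each molecule, and 298.15 K.

The ethyl member has a reaction energy of 10.5 kcal/mol in electronic energy, the nitro member one of 13.7 kcal/mol: a difference of 3.2 kcal/mol, and the ethyl member lies lower.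

For the reaction energy in free energy the calculation returns 7.7 kcal/mol for the ethyl member and 10.2 kcal/mol for the nitro member, so that the ethyl member lies 2.5 kcal/mol lower.

The difference, the nitro member's reaction energy less the ethyl member's, is itself a reaction energy: that of a formal exchange, the nitro member's reaction run forwards and the ethyl member's run backwards.

From electronic energy to free energy, -2.8 kcal/mol is the shift of the ethyl member's reaction energy and -3.5 kcal/mol that of the nitro member's; the difference was +3.2 kcal/mol and becomes +2.5 kcal/mol: a change of 0.7 kcal/mol.

For this class the count runs over 222 pairs, which draw on 205 reactions: 0.3 kcal/mol is the median size of a difference's change, 2.8 kcal/mol that of a reaction energy's shift; in eight pairs out of ten the change is 0.6 kcal/mol or less; a lower member is named in electronic energy in 181 pairs; in free energy that member stays lower in 171, gives way in none, and the call is too close in 10; that count includes this pair.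

On a further pair from this class, estimate the difference in free energy by the one in electronic energy; eight times out of ten the two lie within 0.6 kcal/mol; the ranking is kept in 171 of 181 ranked pairs; for a single reaction energy the median shift is 2.8 kcal/mol, two times the difference's 0.3 kcal/mol or more; whether the harmonic treatment is right in itself, these counts do not say.

Carried over unchanged, this pair's difference would be off by 0.7 kcal/mol, outside the 0.6 kcal/mol allowed; and the ethyl member keeps the lower reaction energy from electronic energy to free energy.

How often such an estimate holds was counted on some computed cases of the class; for further cases it may hold less often.

B3LYP-D3(BJ)/def2-SVP puts the electronic reaction energies too low: on the same geometries ωB97M-V/def2-TZVP gives +17.5 kcal/mol for the ethyl member and +20.7 kcal/mol for the nitro member.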